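`Cc1nc(-c2cccnc2)sc1[C:3](C)=[O:1].[RuH:4]<-1<-2<-3<-4<-56(<-[cH]7[cH]5[cH]4[cH]1[cH]3[cH]27)<-[NH2:5]CC[N]6S(=O)(c1ccc(cc1)C)=O`

We begin with the organic partner, a ketone whose carbonyl carbon C3 carries a methyl group and is bound to a thiazole ring, and that ring holds a second methyl group and a pyridine ring. Beside it on the board we write its ruthenium companion, and the whole step reads: `Cc1nc(-c2cccnc2)sc1[C:3](C)=[O:1].[RuH:4]<-1<-2<-3<-4<-56(<-[cH]7[cH]5[cH]4[cH]1[cH]3[cH]27)<-[NH2:5]CC[N]6S(=O)(c1ccc(cc1)C)=O>>Cc1nc(-c2cccnc2)sc1[C@@H:3](C)[OH:1].[Ru:4]<-1<-2<-3<-4<-56(<-[cH]7[cH]5[cH]4[cH]1[cH]2[cH]37)[N](CC[NH:5]6)S(c1ccc(C)cc1)(=O)=O`.

The drawing shows a transfer of two hydrogens, one from ruthenium and one from nitrogen, to a carbonyl group. An arrow in the drawing shows a ligand atom that lends electrons to the metal, and neighbouring carbons with arrows are held side-on as one unit. OrbMol v2 (a neural network potential) yielded energies and coordinates. At the start Ru4 holds benzene and a tosylated ethylenediamine. N5 sits on the metal and is joined through a carbon chain to the nitrogen that bears the sulfonyl group, forming a chelate ring around Ru4. Ru4 also carries H4, N5 carries H5, and O1 stands on C3 with no hydrogen yet. In the drawing C3-H4 and O1-H5 form while Ru4-H4 and N5-H5 break. The two molecules make up one complex at the start and at the end.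

The drawing gives C3 a defined configuration at the finish, and it leaves three things open for us. Which way does the ketone lie against the metal complex? Do the two hydrogens cross in step, or does one lead? Is there one saddle point between the minima, or two?

We take the geometry first. No bond lengths are given for the start and the end, as too few were checked. In the arrangement computed, the aromatic ring on C3 points away from the ring ligand of Ru4. Now we look at the two hydrogens in flight. C3-H4 stands at 1.21 Å at the top, and at the top Ru4-H4 comes to 1.89 Å. N5-H5 is 1.21 Å at the top, and O1-H5 reads 1.28 Å at the top. The hydride is across at the saddle point, and what remains is the move of the proton. Next we note the frame around them. O1-C3 stands at 1.33 Å at the top, and Ru4-N5 measures 2.09 Å at the top. The angle Ru4-H4-C3 is 151° at the top, and the angle N5-H5-O1 measures 165° at the top.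

We turn to the energies and write their terms beside them. OrbMol v2 imitates ωB97M-V/def2-TZVPD. Zero-point energy is missing from the electronic energies, and a hydrogen moves in this step. The scale is gas-phase electronic energy, from the starting form; every electronic energy carries a correction from a small network trained on like steps at ωB97M-V/def2-TZVPD. The climb to the saddle point costs a barrier of 17.5 kcal/mol. Only one starting arrangement and conformer of the partners was followed. The second minimum sits 6.3 kcal/mol above the first, and from there we read a barrier of 11.2 kcal/mol for the way back. A stop on the way, at an ion pair in which only the hydride has moved, is not ruled out by this method, and it would mean a second saddle point. The earlier and later steps of the cycle were left out.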